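`COc1ccc([N:8]2[CH2:7][C:5]2(C#N)C#N)cc1`

Reading the groups off the drawing: the nitrogen N8 carries a para-methoxyphenyl group, C5 carries two cyano groups, and C7 is a methylene carbon with two hydrogens and no other group. Drawn out, the step is `COc1ccc([N:8]2[CH2:7][C:5]2(C#N)C#N)cc1>>COc1ccc([N+:8](=[CH2:7])[C-:5](C#N)C#N)cc1`. The step drawn here, read from left to right, is a ring opening of an aziridine to an azomethine ylide.

One molecule goes in, one comes out, and the atoms on the two sides are the same atoms. The reactant's small ring has three atoms, one nitrogen and two carbons. N8 is joined to C7, to C5 and to one carbon of the benzene ring. The methoxy group stands on the benzene carbon para to N8, and neither that group nor the benzene ring takes part in any drawn change. C5 holds no hydrogen: its four neighbours are N8, C7 and the two cyano carbons. The neighbours of C7 are N8, C5 and its two hydrogens. No atom of the small ring carries a formal charge in the reactant. Each cyano group is a carbon-nitrogen triple bond on both sides of the arrow, and no hydrogen changes place anywhere in the step.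

The bond that breaks is C5-C7, the one joining the two ring carbons. N8-C7 rises to a double bond. In the product the small ring is gone: N8 bears a formal positive charge and the new double bond to the methylene carbon C7, while C5, still attached to N8, bears a formal negative charge beside its two cyano groups.

On geometries from B3LYP-D3(BJ)/def2-SVP throughout: electronic energies in the gas phase, with barriers from the reactant at its lowest located minimum. +0.6 kcal/mol: by so much this step's barrier moves from B3LYP-D3(BJ)/def2-SVP, 23.8 kcal/mol, to B3LYP-D3(BJ)/def2-TZVP, 24.4 kcal/mol. The class's own record, 57 steps computed alike: a median move of +0.6 kcal/mol, eight of ten from 0.0 kcal/mol to +0.6 kcal/mol: this step lies at the upper edge of that span. What to allow for on a next step of this class computed alike: 0.6 kcal/mol around the barrier at B3LYP-D3(BJ)/def2-SVP with the class's median added, as in eight of ten or more of these steps. Tried on this step: 24.4 kcal/mol expected, 24.4 kcal/mol found at B3LYP-D3(BJ)/def2-TZVP: off by 0.0 kcal/mol, inside the allowance. This step's barrier is better taken from ωB97M-V/def2-TZVP, which on the same geometries gives 31.7 kcal/mol.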